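In the reaction `O=[C:1]1[CH2:5][C@@H:9](c2ccccc2F)[CH2:7]1>>O=[C:1]=[CH2:5].Fc1ccccc1[CH:9]=[CH2:7]`, C1 carries the carbonyl oxygen, C9 carries a phenyl ring and one hydrogen, and C5 and C7 are the methylene carbons on either side of C1. The phenyl ring bears a fluorine atom on the ring carbon next to the one bonded to C9, the ortho position. The step drawn here, read from left to right, is a [2+2] cycloreversion of a cyclobutanone to a ketene and an alkene. The left side is one molecule, `O=[C:1]1[CH2:5][CH:9](c2ccccc2F)[CH2:7]1`, with a ring of four carbon atoms. The right side is two molecules: the ketene `[CH2:5]=[C:1]=O` and the alkene `[CH2:7]=[CH:9]c1ccccc1F`. Two ring bonds break, C5-C9 and C7-C1, and these two bonds share no atom. The ring divides into two carbon pairs: C1 with C5, and C9 with C7. C5-C1 rises to a double bond, which gives the ketene its chain of oxygen, C1 and C5, with C1 doubly bonded on both sides and C5 as a methylene end. C9-C7 rises to a double bond, which gives the alkene its vinyl unit, with the fluorophenyl group on C9 and C7 as a methylene end. These two double bonds are what is new on the product side: no two atoms that are unbonded in the ring become bonded.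

The class is one in which one molecule becomes two; energies, geometries and harmonic frequencies alike come from B3LYP-D3(BJ)/def2-SVP, gas phase; both reaction energies are taken between the separate, relaxed molecules of the two sides, the reactant side's energy being taken off the product side's. This step's reaction energy is 25.0 kcal/mol in electronic energy and 20.4 kcal/mol with zero-point energy: a correction of -4.6 kcal/mol. The correction is a change in zero-point energy, the energy that every vibration keeps even at absolute zero: one molecule ends as two, so some vibrations have turned into free motion, and the product side holds less zero-point energy. Class aside, over 8,144 computed steps in which one molecule becomes two, none larger than 24 non-hydrogen atoms, the median of the corrections is -3.8 kcal/mol and four in five fall between -5.0 kcal/mol and -2.4 kcal/mol; where no class is known, take 3.8 kcal/mol off the electronic reaction energy and keep a margin of 1.4 kcal/mol. Within the class, over 53 counted steps, the correction has its median at -4.6 kcal/mol; -5.0 kcal/mol to -4.4 kcal/mol holds four of five; the step told here stands inside that range. On a further step of the class the estimate of the reaction energy with zero-point energy is its electronic reaction energy less 4.6 kcal/mol, give or take 0.4 kcal/mol, as far as that range reaches from the median; neither margin says how accurate a reaction energy is at this level: each measures the spread of the correction. On this step the coarser rule gives 21.2 kcal/mol against 20.4 kcal/mol computed: 0.8 kcal/mol apart, inside the coarser rule's margin of 1.4 kcal/mol. The class's rule on this step: 25.0 kcal/mol less 4.6 kcal/mol gives 20.4 kcal/mol, which is the computed value to the tenth; here the class's rule comes nearer.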